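Start with the groups on the reacting atoms, and read them off the reaction as drawn: `CC[C:7]1=[C:8](C(C)(C)C)[O:3][C:5](=[O:9])[C:4]1=[O:1]>>CC[C:7]([C:8](C(C)(C)C)=[O:3])=[C:4]=[O:1].[C-:5]#[O+:9]`. As drawn, from left to right, this step is a loss of carbon monoxide from a furan-2,3-dione to an alpha-oxoketene.

What do you see on the ring? It has five atoms: C4, C5, O3, C8 and C7. C8 bears a tert-butyl group and C7 bears an ethyl group, and these two carbons share the ring's carbon-carbon double bond. C8 also holds the ring oxygen O3. C4 and C5 are neighbours, and each is a carbonyl carbon. C5 bears O9 and is bonded to O3, so it is the carbonyl carbon of a cyclic ester. C4 bears O1 and is bonded to C7, so it is a ketone carbon.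

Which bonds have to go? Two single bonds break, and both end at C5: O3-C5 breaks and C5-C4 breaks. C5 departs with O9 and nothing else, as carbon monoxide, and C5-O9, drawn double in the ring, is drawn triple in `[C-]#[O+]`.

And what is left of the ring? The larger product, `CC[C:7](=[C:4]=[O:1])[C:8](=[O:3])C(C)(C)C`, has no ring at all. O3-C8 rises to a double bond, so O3 is now a ketone oxygen on C8, next to the tert-butyl group. C7-C8 drops to a single bond. C4-C7 rises to a double bond, so C7 bears the ethyl group and the ketone carbon C8, and C4, bonded to C7 and O1 alone, is the central carbon of the ketene.

Geometries from B3LYP-D3(BJ)/def2-SVP; on them electronic energies in the gas phase, barriers from the reactant at its lowest located minimum. This step's barrier reads 35.9 kcal/mol at M06-2X/def2-TZVP and 35.0 kcal/mol at ωB97M-V/def2-TZVP, a move by -0.9 kcal/mol. The 219 steps of its class computed alike show -1.0 kcal/mol in the median for that change, eight of ten between -1.5 kcal/mol and -0.4 kcal/mol: this step lies inside that span. A next step of this class computed alike: its barrier at M06-2X/def2-TZVP plus the class's median, give or take 0.6 kcal/mol, is what to expect at ωB97M-V/def2-TZVP: it held in eight of ten or more of these steps. Tried on this step: 34.9 kcal/mol expected, 35.0 kcal/mol found at ωB97M-V/def2-TZVP: off by 0.1 kcal/mol, inside the allowance.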